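Question: how high is the barrier of this step, and which number does that word name?

As drawn, `[CH2:6]=[S+:5][O-:4].CC(C)C(=O)[CH:9]=[CH2:3]>>CC(C)C(=O)[C@@H:9]1[CH2:6][S:5][O:4][CH2:3]1` has the carbonyl of an isopropyl ketone on C9 and a methylene end at C3. On the other partner, C6 is a methylene end double-bonded to S5, which bears O4, with the formal plus charge on S5 and the formal minus charge on O4. As drawn, from left to right, this step is a 1,3-dipolar cycloaddition of a sulfine (a thiocarbonyl oxide) to an alkene. Two bonds form, C6-C9 and O4-C3. C6-S5 and C9-C3 each drop to a single bond. The product holds a five-membered ring of C9, C6, S5, O4 and C3. The transition state is exo and s-cis: the carbonyl oxygen lies on the same side of its bond to C9 as the double bond C9-C3.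

The forecaster took C6 for the more nucleophilic end, probably mistakenly, since in a sulfine that end is usually the oxygen, and reasoned that C6 would attack C9 and that O4 would close onto C3. On that premise, the forecaster judged that pairing slightly mismatched for the charge distribution, and that it would make the barrier somewhat higher than for the best-matched orientation. The forecaster expected conjugation in the alkene to be retained at the transition state. For the overall energy change, the forecaster reasoned that the step would convert two pi bonds into two sigma bonds and release the charge separation of the sulfine. It argued that the weak oxygen-sulfur single bond in the product would offset part of that release.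

Barriers are counted from the separated molecules; unless something else is named they are given in electronic energy, in the gas phase, at ωB97M-V/def2-TZVP//B3LYP-D3(BJ)/def2-SVP. The calculation finds a 17.4 kcal/mol barrier in electronic energy above the separated molecules at ωB97M-V/def2-TZVP//B3LYP-D3(BJ)/def2-SVP in the gas phase. The blind forecast of 14.0 kcal/mol for the barrier in electronic energy above the separated molecules at ωB97M-V/def2-TZVP//B3LYP-D3(BJ)/def2-SVP in the gas phase came out 3.4 kcal/mol too low.

The first correction brings a 19.2 kcal/mol barrier in electronic energy with zero-point energy above the separated molecules at ωB97M-V/def2-TZVP//B3LYP-D3(BJ)/def2-SVP in the gas phase. Next comes an 18.4 kcal/mol barrier in enthalpy above the separated molecules at ωB97M-V/def2-TZVP//B3LYP-D3(BJ)/def2-SVP in the gas phase. The free energy of activation is the difference in free energy between the transition state and the reactants, the quantity from which a rate constant is reckoned. For this step that quantity appears as a 31.5 kcal/mol barrier in free energy (harmonic, 1 atm) above the separated molecules at ωB97M-V/def2-TZVP//B3LYP-D3(BJ)/def2-SVP in the gas phase. Going from electronic energy to free energy (harmonic, 1 atm) at B3LYP-D3(BJ)/def2-SVP in the gas phase raises the barrier, counted from the separated molecules, by 14.2 kcal/mol. The treatment of the low modes yields a 32.1 kcal/mol barrier in free energy (low modes after Grimme, 1 atm) above the separated molecules at ωB97M-V/def2-TZVP//B3LYP-D3(BJ)/def2-SVP in the gas phase. The standard state comes next, with a 29.6 kcal/mol barrier in free energy (harmonic, 1 M) above the separated molecules at ωB97M-V/def2-TZVP//B3LYP-D3(BJ)/def2-SVP in the gas phase. Both choices at once yield a 30.2 kcal/mol barrier in free energy (low modes after Grimme, 1 M) above the separated molecules at ωB97M-V/def2-TZVP//B3LYP-D3(BJ)/def2-SVP in the gas phase.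

The step leads to the ring. The path shows a reaction energy in electronic energy between the minima at the two ends of the path at B3LYP-D3(BJ)/def2-SVP in the gas phase that comes to -32.6 kcal/mol. It also shows a reaction energy in electronic energy between the minima at the two ends of the path at ωB97M-V/def2-TZVP//B3LYP-D3(BJ)/def2-SVP in the gas phase that comes to -28.5 kcal/mol. The two sides have a reaction energy in electronic energy between the separate, relaxed molecules of the two sides at ωB97M-V/def2-TZVP//B3LYP-D3(BJ)/def2-SVP in the gas phase that comes to -34.6 kcal/mol. The blind forecast of -30.0 kcal/mol for the reaction energy in electronic energy between the separate, relaxed molecules of the two sides at ωB97M-V/def2-TZVP//B3LYP-D3(BJ)/def2-SVP in the gas phase came out 4.6 kcal/mol too high.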